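Take the step as drawn, `O=[c:6]1[o:8][n:9][c:1](-[c:3]2ccco2)[o:7]1>>O=[C:6]=[O:8].c1co[c:3]([N:9]=[C:1]=[O:7])c1`. On the left is a five-membered ring of C6, O8, N9, C1 and O7. C6 carries the carbonyl oxygen and sits between the ring oxygens O7 and O8. C1 sits between N9 and O7 and carries the furan ring through C3, the furan carbon next to the furan oxygen. N9 and O8 are neighbours, which puts a nitrogen-oxygen link in the ring.

The step drawn here, read from left to right, is a loss of carbon dioxide from a dioxazolone to an isocyanate (the Lossen type).

Matching the two sides, C3-N9 forms, while C3-C1, N9-O8 and C6-O7 break. C1-O7 rises to a double bond in the isocyanate, and O8-C6 rises to a double bond in carbon dioxide.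

The forecaster reasoned that the nitrogen-oxygen link was the weakest bond in the ring and that the breakup would start there. The forecaster thought that the electron-rich furan ring would stabilise the electron shortage building at N9. The forecaster argued that the saddle point would have to weaken a carbon-carbon bond and a carbon-oxygen bond at once and that this would push the barrier back up. The forecaster expected the step to run downhill because two stable products would form. It reasoned that strong double bonds would repay the loss of one weak nitrogen-oxygen single bond and one carbon-oxygen single bond. It also thought that splitting into two molecules would add to the gain.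

Barriers are counted from the reactant at its lowest located minimum; unless something else is named they are given in electronic energy, in the gas phase, at ωB97M-V/def2-TZVP//B3LYP-D3(BJ)/def2-SVP. For this ring breakup, the calculation arrives at a barrier of 43.6 kcal/mol in electronic energy above the reactant at its lowest located minimum at ωB97M-V/def2-TZVP//B3LYP-D3(BJ)/def2-SVP in the gas phase. The blind forecast of 36.0 kcal/mol for the barrier in electronic energy above the reactant at its lowest located minimum at ωB97M-V/def2-TZVP//B3LYP-D3(BJ)/def2-SVP in the gas phase lies 7.6 kcal/mol under the calculated value.

The same saddle point also carries a barrier of 43.1 kcal/mol in electronic energy above the minimum at the reactant end of the path at ωB97M-V/def2-TZVP//B3LYP-D3(BJ)/def2-SVP in the gas phase.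

Now leave the geometries alone and change only the method used for the energy. With the saddle point and the minima on both sides kept as optimised at B3LYP-D3(BJ)/def2-SVP, the barrier in electronic energy above the reactant at its lowest located minimum in the gas phase comes to 40.3 kcal/mol at B3LYP-D3(BJ)/def2-SVP, 39.0 kcal/mol at B3LYP-D3(BJ)/6-31G(d), 45.8 kcal/mol at M06-2X/6-311+G(d,p), 44.8 kcal/mol at PBE0-D3(BJ)/def2-TZVP and 43.6 kcal/mol at ωB97M-V/def2-TZVP. Each of the other levels can also be set against the one that made the geometries. In electronic energy in the gas phase, the change from B3LYP-D3(BJ)/def2-SVP to B3LYP-D3(BJ)/6-31G(d)//B3LYP-D3(BJ)/def2-SVP lowers the barrier, counted from the reactant at its lowest located minimum, by 1.3 kcal/mol. Two other levels go the opposite way. In electronic energy in the gas phase, the change from B3LYP-D3(BJ)/def2-SVP to PBE0-D3(BJ)/def2-TZVP//B3LYP-D3(BJ)/def2-SVP raises the barrier, counted from the reactant at its lowest located minimum, by 4.5 kcal/mol. In electronic energy in the gas phase, the change from B3LYP-D3(BJ)/def2-SVP to M06-2X/6-311+G(d,p)//B3LYP-D3(BJ)/def2-SVP raises the barrier, counted from the reactant at its lowest located minimum, by 5.5 kcal/mol.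

That leaves the far end of the path, where carbon dioxide and the isocyanate `O=C=Nc1ccco1` come out. The geometry's own method gives a reaction energy of -46.9 kcal/mol in electronic energy between the minima at the two ends of the path at B3LYP-D3(BJ)/def2-SVP in the gas phase. Beside it stands a reaction energy of -42.9 kcal/mol in electronic energy between the minima at the two ends of the path at ωB97M-V/def2-TZVP//B3LYP-D3(BJ)/def2-SVP in the gas phase. One further count takes each side as its own relaxed molecules, with the products apart. That count comes to a reaction energy of -40.2 kcal/mol in electronic energy between the separate, relaxed molecules of the two sides at ωB97M-V/def2-TZVP//B3LYP-D3(BJ)/def2-SVP in the gas phase. The blind forecast of -58.0 kcal/mol for the reaction energy in electronic energy between the separate, relaxed molecules of the two sides at ωB97M-V/def2-TZVP//B3LYP-D3(BJ)/def2-SVP in the gas phase lies 17.8 kcal/mol under the calculated value.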